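Look at what sits on the reacting atoms in this step: `N#C[C:1](=[CH2:9])[CH-:5][N+:7]#[C:8]c1cccc(Cl)c1>>N#C[C:1]1=[CH:5][N:7]=[C:8](c2cccc(Cl)c2)[CH2:9]1`. You can see that C1 carries the cyano group and is double-bonded to the methylene end, C9. C5 bears one hydrogen and a formal minus charge, and it stands between C1 and N7. N7 bears a formal plus charge and is triple-bonded to C8, and C8 carries a phenyl ring with one chlorine on it.

What has to change? C8 and C9 are the two ends of the chain, and the one new bond is C8-C9, which closes the ring. C1-C9 drops to a single bond, and C5-C1 rises to a double bond. C8-N7 is drawn triple on the left and double on the right. The product is a five-membered ring with one nitrogen in it, and it carries no formal charges.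

The step drawn here, read from left to right, is a 1,5-electrocyclisation of a C-vinyl nitrile ylide.

Now to the calculation. The saddle point and the minima on both sides were optimised at B3LYP-D3(BJ)/def2-SVP, and every other level is a single point on those structures. That leaves you two questions. How high is the barrier at each level? And how far apart do those numbers stand?

Here the level is B3LYP-D3(BJ)/def2-SVP in the gas phase, energies are told in electronic energy and a barrier is measured from the reactant at its lowest located minimum, save where something else is named. The ring closure has a barrier of 10.7 kcal/mol in electronic energy above the reactant at its lowest located minimum at B3LYP-D3(BJ)/def2-SVP in the gas phase. Keep the functional and take the next basis set, and you find a barrier of 10.2 kcal/mol in electronic energy above the reactant at its lowest located minimum at B3LYP-D3(BJ)/def2-TZVP//B3LYP-D3(BJ)/def2-SVP in the gas phase. And the third level? There the step has a barrier of 10.7 kcal/mol in electronic energy above the reactant at its lowest located minimum at M06-2X/6-31G(d)//B3LYP-D3(BJ)/def2-SVP in the gas phase.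

What about the product? The step ends with a -46.6 kcal/mol reaction energy in electronic energy between the reactant and the product, each at its lowest located minimum at B3LYP-D3(BJ)/def2-SVP in the gas phase. The next basis set brings a -45.1 kcal/mol reaction energy in electronic energy between the reactant and the product, each at its lowest located minimum at B3LYP-D3(BJ)/def2-TZVP//B3LYP-D3(BJ)/def2-SVP in the gas phase. The third level gives a -53.8 kcal/mol reaction energy in electronic energy between the reactant and the product, each at its lowest located minimum at M06-2X/6-31G(d)//B3LYP-D3(BJ)/def2-SVP in the gas phase.

Back to the barriers, then, and to the second question. How far does each one stand from the value at the level of the geometry? In electronic energy in the gas phase, the change from B3LYP-D3(BJ)/def2-SVP to B3LYP-D3(BJ)/def2-TZVP//B3LYP-D3(BJ)/def2-SVP moves the barrier, counted from the reactant at its lowest located minimum, by 0.5 kcal/mol: the two values count as about the same. And for the third level, in electronic energy in the gas phase, the change from B3LYP-D3(BJ)/def2-SVP to M06-2X/6-31G(d)//B3LYP-D3(BJ)/def2-SVP moves the barrier, counted from the reactant at its lowest located minimum, by 0.0 kcal/mol: the two values count as about the same. Outside that comparison, ωB97M-V/def2-TZVP, which benchmarks usually find more accurate, gives this step a reaction energy of -53.6 kcal/mol on the same geometries.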